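The bonds to account for stand in this drawing: `FC(F)[C@@:6]12O[C@@H:9]([CH:1]=[CH:2]1)[C:8](C(F)(F)F)=[C:3]2C(F)(F)F>>FC(F)[c:6]1o[cH:9][c:8](C(F)(F)F)[c:3]1C(F)(F)F.[CH:2]#[CH:1]`. The step drawn here, read from left to right, is a retro-Diels-Alder loss of an alkyne from a 7-oxanorbornadiene to a furan. Two bonds break, C6-C2 and C9-C1, and no new bond joins two atoms that were apart on the left side. That left side is one molecule, `FC(F)[C@:6]12[CH:2]=[CH:1][C@H:9](O1)[C:8](C(F)(F)F)=[C:3]2C(F)(F)F`: a six-membered carbon ring with a single oxygen bridging across it. The oxygen is bonded to C6 and C9, the two carbons where the bridges meet. C6 carries a difluoromethyl group and has no hydrogen, while C9 carries one hydrogen. From C6, one bond runs to C2 and one to C3; from C9, one bond runs to C1 and one to C8. C1 and C2 share a double bond and carry one hydrogen each. C3 and C8 share the other double bond and carry one trifluoromethyl group each. The right side is two molecules. One is the furan `FC(F)[c:6]1o[cH:9][c:8](C(F)(F)F)[c:3]1C(F)(F)F`, a five-membered ring of four carbons and one oxygen. The other is acetylene, `[CH:2]#[CH:1]`, made of C1 and C2 with their hydrogens, and C1-C2 rises to a triple bond. In the furan, C6-C3 and C8-C9 gain double-bond character and C3-C8 drops to a single bond. C6 goes from four partners to three: the oxygen, C3 and the difluoromethyl carbon. C9 also has three: the oxygen, C8 and its hydrogen. Both are drawn as stereocentres on the left, and neither is one on the right. Electronic energies in the gas phase are used throughout; the geometries come from B3LYP-D3(BJ)/def2-SVP and stay the same at both levels; reaction energies are differences between the separate, relaxed molecules of the two sides. From B3LYP-D3(BJ)/def2-SVP to B3LYP-D3(BJ)/def2-TZVP this step's reaction energy goes from 18.1 kcal/mol to 12.1 kcal/mol, a shift of -6.0 kcal/mol. Among the 242 steps counted for this class, the median shift is -4.5 kcal/mol and eight of ten fall between -6.1 kcal/mol and -3.8 kcal/mol; among those counted, this step lies inside that span. For a further step of this class, the estimate of the reaction energy at B3LYP-D3(BJ)/def2-TZVP is the value at B3LYP-D3(BJ)/def2-SVP less 4.5 kcal/mol, allowing 1.6 kcal/mol, as far as that span reaches from the median; it is the shift's spread that the margin measures: how near either level comes to the true value is another matter. For this step the rule yields 18.1 kcal/mol less 4.5 kcal/mol, that is 13.6 kcal/mol; at B3LYP-D3(BJ)/def2-TZVP the calculation gives 12.1 kcal/mol; the difference, 1.5 kcal/mol, is inside the margin.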